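Two bonds have to break in `N#Cc1cccc([C@@H:6]2[CH:5]=[CH:7][CH2:1][S@:3](=O)[O:8]2)c1>>N#Cc1cccc(/[CH:6]=[CH:5]/[CH:7]=[CH2:1])c1.O=[S:3]=[O:8]`: C1-S3 and C6-O8. No bond is drawn as new; what the product side gains lies in the order of bonds already present. C1-C7 rises to a double bond, C5-C6 rises to a double bond, and C7-C5 drops to a single bond. O8-S3 also rises to a double bond, and S3 leaves with both of its oxygens. The six-membered ring of the reactant runs through C6, C5, C7, C1, S3 and O8 in that order. C6 bears a phenyl ring with a cyano group in the meta position, and S3 carries an oxygen outside the ring. Opening the ring at C1-S3 and C6-O8 leaves a chain of four carbons, C6, C5, C7 and C1, with the aryl group on C6. As drawn, from left to right, this step is a retro-hetero-Diels-Alder loss of sulfur dioxide from a sultine to a diene. At the saddle point the reacting atoms form a ring of six atoms, and the shape is endo. The saddle point and the minima on both sides were optimised at B3LYP-D3(BJ)/def2-SVP in the gas phase, and every other level in this account is a single point on those structures. How high is the barrier at the level of the geometry itself, what does the whole step cost there, and how far does each number differ at the other levels? For the energies, what follows is electronic energy at B3LYP-D3(BJ)/def2-SVP in the gas phase wherever nothing else is named, with each barrier counted from the reactant at its lowest located minimum. The calculation gives a barrier of 17.1 kcal/mol in electronic energy above the reactant at its lowest located minimum at B3LYP-D3(BJ)/def2-SVP in the gas phase for the passage through this saddle point. From the sultine to its two products, the step comes to a 10.6 kcal/mol reaction energy in electronic energy between the separate, relaxed molecules of the two sides at B3LYP-D3(BJ)/def2-SVP in the gas phase. What becomes of these numbers when only the basis set is exchanged? The first single point keeps the functional of the optimisation and gives a barrier of 15.5 kcal/mol in electronic energy above the reactant at its lowest located minimum at B3LYP-D3(BJ)/6-31G(d)//B3LYP-D3(BJ)/def2-SVP in the gas phase. For the whole step the same level yields an 8.9 kcal/mol reaction energy in electronic energy between the separate, relaxed molecules of the two sides at B3LYP-D3(BJ)/6-31G(d)//B3LYP-D3(BJ)/def2-SVP in the gas phase. Set against B3LYP-D3(BJ)/def2-SVP, B3LYP-D3(BJ)/6-31G(d)//B3LYP-D3(BJ)/def2-SVP lowers the barrier, counted from the reactant at its lowest located minimum, by 1.7 kcal/mol, both in electronic energy in the gas phase. The next pair of levels shares a functional other than that of the optimisation, and the two differ in basis set. What do they give for the same saddle point? The first of the pair gives a barrier of 23.1 kcal/mol in electronic energy above the reactant at its lowest located minimum at M06-2X/6-311+G(d,p)//B3LYP-D3(BJ)/def2-SVP in the gas phase. For the whole step this level has a 14.4 kcal/mol reaction energy in electronic energy between the separate, relaxed molecules of the two sides at M06-2X/6-311+G(d,p)//B3LYP-D3(BJ)/def2-SVP in the gas phase. Set against B3LYP-D3(BJ)/def2-SVP, M06-2X/6-311+G(d,p)//B3LYP-D3(BJ)/def2-SVP raises the barrier, counted from the reactant at its lowest located minimum, by 5.9 kcal/mol, both in electronic energy in the gas phase. The second of the pair, with the other basis set, gives a barrier of 20.6 kcal/mol in electronic energy above the reactant at its lowest located minimum at M06-2X/def2-TZVP//B3LYP-D3(BJ)/def2-SVP in the gas phase. The whole step comes out there as a 6.6 kcal/mol reaction energy in electronic energy between the separate, relaxed molecules of the two sides at M06-2X/def2-TZVP//B3LYP-D3(BJ)/def2-SVP in the gas phase. Set against B3LYP-D3(BJ)/def2-SVP, M06-2X/def2-TZVP//B3LYP-D3(BJ)/def2-SVP raises the barrier, counted from the reactant at its lowest located minimum, by 3.5 kcal/mol, both in electronic energy in the gas phase. One functional remains, a third, in a single basis set. What does it give on the same structures? This last level yields a barrier of 21.4 kcal/mol in electronic energy above the reactant at its lowest located minimum at ωB97X-D/6-311+G(d,p)//B3LYP-D3(BJ)/def2-SVP in the gas phase. Its value for the whole step is a 9.2 kcal/mol reaction energy in electronic energy between the separate, relaxed molecules of the two sides at ωB97X-D/6-311+G(d,p)//B3LYP-D3(BJ)/def2-SVP in the gas phase. Set against B3LYP-D3(BJ)/def2-SVP, ωB97X-D/6-311+G(d,p)//B3LYP-D3(BJ)/def2-SVP raises the barrier, counted from the reactant at its lowest located minimum, by 4.3 kcal/mol, both in electronic energy in the gas phase.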